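The alkene partner `C/[CH:10]=[CH:5]\CO` carries a methyl group on C10 and a hydroxymethyl group on C5, the two groups lying on the same side of the double bond as drawn. The peracid partner `C[C:9](=[O:3])[O:2][OH:1]` holds a chain of four reacting atoms: the carbonyl oxygen O3, the carbonyl carbon C9, the inner peroxide oxygen O2 and the terminal oxygen O1, which bears H1. In the products, `C[C@H:10]1[C@@H:5](CO)[O:1]1` and `C[C:9]([OH:3])=[O:2]`, O1 has become the ring oxygen of a three-membered ring, and the former H1 sits on O3 of acetic acid.

The bookkeeping is read directly from these drawings. C10-O1 forms and C5-O1 forms. O1-O2 breaks and O1-H1 breaks, while H1-O3 forms. C10-C5 drops to a single bond. Within the acid fragment the drawn double bond changes its place from one oxygen to the other.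

Several questions remain open once the list is written down. Do the two new bonds from O1 to the carbon atoms develop as a pair, given that C10 and C5 carry different groups? Where does the hydrogen transfer stand relative to the cleavage of the peroxide link? Where on the path does the transition state lie, and how high is it?

Two conventions are needed for what comes next: bond orders are Wiberg bond orders in the IAO basis and charges are IAO charges, and energies are given in electronic energy at B3LYP-D3(BJ)/def2-SVP in the gas phase, unless something else is named, and a barrier is counted from the complex of the two partners.

The place to begin is the reactant end of the path, with attention to the distances from O1 to the two carbon atoms and to the peroxide link. There, 1% into the stretch of the path in which the bonds change, the electronic energy at B3LYP-D3(BJ)/def2-SVP in the gas phase stands at 7.9 kcal/mol above the complex of the two partners; C10-O1 is 2.48 Å long (bond order 0.05), C5-O1 is 2.47 Å long (0.05), H1-O3 is 1.73 Å long (0.10), O1-H1 is 1.00 Å long (0.74), O1-O2 is 1.48 Å long (0.91).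

The next thing to inspect is the energy maximum, again with the same five contacts in view. In the computed profile the transition state lies at 41% of the stretch of the path in which the bonds change. At this geometry, 41% into the stretch of the path in which the bonds change, the electronic energy at B3LYP-D3(BJ)/def2-SVP in the gas phase stands at 16.6 kcal/mol above the complex of the two partners; C10-O1 is 2.11 Å long (bond order 0.28), C5-O1 is 2.10 Å long (0.29), H1-O3 is 1.60 Å long (0.17), O1-H1 is 1.02 Å long (0.69), O1-O2 is 1.84 Å long (0.52). By the criterion of bond progress, judged by how far the bond changes have come, the transition state is early.

The question of the two carbon-oxygen contacts can now be taken up. At the saddle point C5-O1 and C10-O1 are about equally far along at the transition state, and along the path C5-O1 and C10-O1 change together.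

The hydrogen is the remaining matter. For the two bonds that involve H1, along the path H1-O3 and O1-H1 change together. Relative to the peroxide link, along the path O1-O2 changes before O1-H1, and along the path H1-O3 lags behind O1-O2. As to the overall form of the profile, the path has a single stage.

What is left is the height of the climb. The path itself corresponds to a 16.6 kcal/mol barrier in electronic energy above the complex of the two partners at B3LYP-D3(BJ)/def2-SVP in the gas phase. A single-point evaluation on the same geometries yields a 25.4 kcal/mol barrier in electronic energy above the complex of the two partners at ωB97M-V/def2-TZVP//B3LYP-D3(BJ)/def2-SVP in the gas phase.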